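`C[C:3]#[CH:2].COc1cccc([S:7][OH:5])c1`

A methyl group sits on C3 of propyne, `C[C:3]#[CH:2]`, and C2, at the other end of the triple bond, carries one hydrogen. The partner, `COc1cccc([S:7][OH:5])c1`, is a sulfenic acid: S7 bears a benzene ring and O5, and O5 bears H5. On that ring a methoxy group stands meta to the carbon that holds the sulfur. The two molecules react in a single drawn step to give the sulfoxide `COc1cccc([S@:7]([C:3](C)=[CH2:2])=[O:5])c1`. H5 moves from oxygen to carbon: the O5-H5 bond breaks and the C2-H5 bond forms at the terminal carbon. In the same step the C3-S7 bond forms at the carbon with the methyl group, and the triple bond C2-C3 drops to a double bond. The product is new in its vinyl group on sulfur: C2 now carries two hydrogens, C3 carries the methyl group and S7, and S7 carries the ring, C3 and O5, the oxygen now drawn with a double bond to the sulfur, which is a stereocentre as drawn. For this reaction's class there is a card (the numbers of one class's reactions, counted together), made from 37 reactions that we computed ourselves; as drawn, each is a syn addition of a sulfenic acid to an alkyne over five centres, giving the vinyl sulfoxide; all of them pair ethyne with a sulfenic acid, or a terminal alkyne with methanesulfenic acid or another sulfenic acid; they have 10 to 16 non-hydrogen atoms in all. Among the card's reactions the group on the triple bond and the group on the sulfur of a sulfenic acid change. All energies here are electronic, at ωB97M-V/def2-TZVP//B3LYP-D3(BJ)/def2-SVP in the gas phase, and a barrier is measured from the separated molecules. With 13.1 kcal/mol as their median, eight of ten of the card's barriers fall between 11.6 kcal/mol and 16.1 kcal/mol. The card's test on itself: each member is left out in turn and given the median of the others; the mean absolute error is 1.6 kcal/mol, and 73% of the estimates lie within two kcal/mol. For this reaction the estimate, the median of the other members, is 13.1 kcal/mol. Computed for this reaction itself, the barrier is 12.6 kcal/mol. This reaction's barrier falls inside the span of eight of ten of the card's barriers. The estimate missed by 0.5 kcal/mol, too high; that is smaller than the card's mean error of 1.6 kcal/mol. At the saddle point, for C2-H5 eight of ten of the card's reactions have 1.38 Å to 1.49 Å, the card estimates 1.44 Å, and the calculation gives 1.40 Å; for C3-S7 eight of ten of the card's reactions have 2.36 Å to 2.46 Å, the card estimates 2.39 Å, and the calculation gives 2.45 Å; for O5-H5 eight of ten of the card's reactions have 1.13 Å to 1.21 Å, the card estimates 1.17 Å, and the calculation gives 1.20 Å.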